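A: Start with what is drawn. In `C=[C:4]([C:8](O)=[O:7])[C:5](N)=O` the carbon C4 carries three things: a terminal methylene group through a double bond, the carboxylic acid carbon C8, and the amide carbon C5. C8 bears a hydroxyl group and the carbonyl oxygen O7. C5 bears an amino group and its own carbonyl oxygen.

B: And the product?

A: It is `C=[C:4]=[C:8](O)[O:7][C:5](N)=O`. The amide carbon has moved from carbon to oxygen. C5-O7 forms and C5-C4 breaks. C8-C4 rises to a double bond and C8-O7 drops to a single bond. C4 then holds two double bonds, one to the methylene end and one to C8.

B: The four reacting atoms C4, C8, O7 and C5 make a ring of four at the transition state. What would one expect from the structures alone?

A: The forecaster reasoned that C5 is an electrophilic carbonyl carbon which the lone pairs of O7 could attack. It expected the oxygen to reach the amide carbon ahead of the cleavage at C4. It therefore expected an addition-like stage and then a cleavage-like stage around a single transition state.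

B: And on the energy side?

A: The forecaster judged that the cumulated product would be unattractive and that the conjugation of the acrylic unit would be lost. It reasoned that the carbon-carbon cleavage would have no leaving-group assistance, and that the gas phase would offer no proton shuttle. It expected a transition state close to the product, and it committed to a figure for the barrier.

B: Then let us walk the path. The conventions, please.

A: For the energies, barriers are counted from the minimum at the reactant end of the path; unless something else is named they are given in electronic energy, in the gas phase, at B3LYP-D3(BJ)/def2-SVP. For the bonds, the charges are IAO charges and the bond orders are of Wiberg's kind, in the IAO basis.

B: Where do the amide carbon's two contacts stand in the middle of the stretch?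

A: The calculation gives this for the four-membered arrangement: at 49% of the stretch of the path in which the bonds change the electronic energy at B3LYP-D3(BJ)/def2-SVP in the gas phase is 76.7 kcal/mol above the minimum at the reactant end of the path, with C5-O7 at 1.81 Å (bond order 0.34), C5-C4 at 2.01 Å (0.53).

B: How are the two bond changes placed against each other?

A: The calculation gives that C5-O7 reaches half of its change at 58% of the stretch of the path in which the bonds change, and that C5-C4 reaches half of its change at 52% of that stretch. On the sequence, the blind forecast that C5-O7 would change before C5-C4 along the path has the numbers leaning against it: they put C5-C4 ahead, though not by enough on every measure for a firm call.

B: Does the path show separate stages?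

A: On its shape, the forecast that the path would run in two stages does not hold: the path runs in one stage.

B: Where is the top?

A: According to the calculation, the transition state lies at 61% of the stretch of the path in which the bonds change. On its position, the blind forecast that the transition state would be late holds: judged by how far the bond changes have come, the transition state is late.

B: How high is it?

A: The calculation gives a barrier of 81.5 kcal/mol in electronic energy above the minimum at the reactant end of the path at B3LYP-D3(BJ)/def2-SVP in the gas phase. With the second functional on the same geometry it gives a barrier of 81.9 kcal/mol in electronic energy above the minimum at the reactant end of the path at ωB97M-V/def2-TZVP//B3LYP-D3(BJ)/def2-SVP in the gas phase.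

B: Against the figure committed to?

A: On the height, the blind forecast of 55.0 kcal/mol for the barrier in electronic energy above the minimum at the reactant end of the path at B3LYP-D3(BJ)/def2-SVP in the gas phase came out 26.5 kcal/mol too low.

B: Then look at the product end, where the amide carbon sits on oxygen.

A: There the calculation gives the following for the molecule: at 99% of the stretch of the path in which the bonds change the electronic energy at B3LYP-D3(BJ)/def2-SVP in the gas phase is 59.6 kcal/mol above the minimum at the reactant end of the path, with C5-O7 at 1.43 Å (bond order 0.85), C5-C4 at 2.57 Å (0.01).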